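The bonds to be made and broken stand in `C[Si](C)(C)[C:11]1=[CH:4][C@@H:9]2[O:8][C:10](=O)[C@H:2]1[CH:1]=[C:5]2Br>>C[Si](C)(C)[c:11]1[cH:4][cH:9][c:5](Br)[cH:1][cH:2]1.O=[C:10]=[O:8]`. As drawn, from left to right, this step is a retro-Diels-Alder loss of carbon dioxide from the bicyclic adduct of a 2-pyrone and an alkyne. Two bonds break, C2-C10 and C9-O8, and no bond forms between atoms that were apart. The left side holds one molecule, a bicyclic lactone whose bridgehead carbons C2 and C9 are linked by three bridges of two atoms each: C11 and C4 joined by a double bond, C1 and C5 joined by a double bond, and the ester unit of C10 and O8. The right side holds two molecules: a benzene ring with a trimethylsilyl group on C11 and a bromine atom on C5, para to each other, and carbon dioxide, built from C10, O8 and the carbonyl oxygen of the lactone. C2-C10 joins a bridgehead to the carbonyl carbon, and C9-O8 joins the other bridgehead to the ester oxygen. Each bridgehead carries one hydrogen and is drawn as a stereocentre on the left; on the right each is a ring carbon with its hydrogen. The silicon-bearing C11 is bonded to C2, and the bromine-bearing C5 to C9. O8-C10 rises to a double bond in carbon dioxide. C11-C4 and C1-C5, drawn double on the left, and C2-C11, C2-C1, C4-C9 and C9-C5, drawn single there, are ring bonds of the benzene on the right. The class is one in which one molecule becomes two; everything here is at B3LYP-D3(BJ)/def2-SVP in the gas phase, the geometries and harmonic frequencies too; for both reaction energies the reactant side's energy is taken off the product side's: a difference between the separate, relaxed molecules of the two sides; free energies are for ideal gases at 298.15 K, each species at 1 atm. For this step the calculation gives a reaction energy of -45.3 kcal/mol in electronic energy and of -58.9 kcal/mol in free energy: its correction is -13.6 kcal/mol. -12.3 kcal/mol is the entropy term by itself: splitting one molecule into two trades vibration for translation and rotation; the remaining -1.3 kcal/mol of the correction comes from zero-point energy and thermal enthalpy. Over all 8,144 computed steps in which one molecule becomes two, whatever their class, none larger than 24 non-hydrogen atoms, the median correction is -15.1 kcal/mol, four in five from -17.1 kcal/mol to -13.3 kcal/mol; where no class is known, take 15.1 kcal/mol off the electronic reaction energy and keep a margin of 2.0 kcal/mol. The margin is too narrow for some kinds of splitting, though, which take off about 18 kcal/mol. Counting this class alone, 367 steps give a median correction of -13.5 kcal/mol, four in five between -14.4 kcal/mol and -12.9 kcal/mol; this step's own correction lies inside that range. The class's rule gives a further step's reaction energy in free energy as its electronic reaction energy less 13.5 kcal/mol, give or take 0.9 kcal/mol, that range's farthest reach from its median; both margins are on the correction between the two kinds of energy, neither on the level's own error. On this step the coarser rule gives -60.4 kcal/mol against -58.9 kcal/mol computed: 1.5 kcal/mol apart, inside the coarser rule's margin of 2.0 kcal/mol. The class's rule, worked likewise: -45.3 kcal/mol less 13.5 kcal/mol gives -58.8 kcal/mol, 0.1 kcal/mol from the computed -58.9 kcal/mol, inside the class's margin of 0.9 kcal/mol; here the class's rule comes nearer.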